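In `C[Si](C)(C)[C:2]1=[CH:5][CH:1]=[CH:4][S:8][C:6]1(C)C>>C[Si](C)(C)[C:2](=[C:6](C)C)/[CH:5]=[CH:1]\[CH:4]=[S:8]`, S8-C6 has to be broken, and no pair of atoms unbound in the reactant has to be joined. As drawn, from left to right, this step is a six-electron ring opening of a 2H-thiopyran, in which the bond from sulfur to the saturated ring carbon breaks, to an open-chain thiocarbonyl compound with a cis middle double bond. The reactant `C[C:6]1(C)[S:8][CH:4]=[CH:1][CH:5]=[C:2]1[Si](C)(C)C` is a six-membered ring of five carbons and one sulfur. Its sulfur, S8, has C4 and C6 as neighbours, both through single bonds. C6 carries two methyl groups and is bonded to C2, which carries the trimethylsilyl group. C5, C1 and C4 each carry one hydrogen, and the double bonds of the ring are drawn at C2-C5 and C1-C4. On the product side, S8-C4 rises to a double bond, C6-C2 rises to a double bond and C5-C1 rises to a double bond; C2-C5 drops to a single bond and C1-C4 drops to a single bond. The product `C[C:6](C)=[C:2](/[CH:5]=[CH:1]\[CH:4]=[S:8])[Si](C)(C)C` is an open chain with S8 at one end, bonded to C4 alone. C4 is the thiocarbonyl carbon and bears one hydrogen. At the other end stands C6 with its two methyl groups, doubly bonded to C2, and C2 carries the trimethylsilyl group and a single bond to C5. The geometries come from B3LYP-D3(BJ)/def2-SVP and stay the same at both levels; the energies are electronic, in the gas phase; reaction energies are differences between the reactant and the product, each at its lowest located minimum. The reaction energy of this step is 13.2 kcal/mol at B3LYP/def2-SVP, 16.6 kcal/mol at B3LYP-D3(BJ)/def2-SVP, a shift of +3.4 kcal/mol. For this class (290 counted steps), shifts run from +1.4 kcal/mol to +4.0 kcal/mol in eight cases of ten, with a median of +2.7 kcal/mol; among those counted, this step lies inside that span. Given a further step of the class, the reaction energy at B3LYP-D3(BJ)/def2-SVP is estimated as the one at B3LYP/def2-SVP plus 2.7 kcal/mol, with a margin of 1.3 kcal/mol, as far as that span reaches from the median; the margin is on the shift between the two levels alone, not on how accurate either level is. This step by the rule: 13.2 kcal/mol plus 2.7 kcal/mol comes to 15.9 kcal/mol; the value computed at B3LYP-D3(BJ)/def2-SVP is 16.6 kcal/mol, 0.7 kcal/mol away, inside the margin.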